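`[CH2:9]=[CH:3][CH2:7][O:2][CH:5]=[S:1]`

Bonds at stake: S1-C9 is to be made and O2-C7 is to be broken in `[CH2:9]=[CH:3][CH2:7][O:2][CH:5]=[S:1]>>[CH2:9]([CH:3]=[CH2:7])[S:1][CH:5]=[O:2]`. The step drawn here, read from left to right, is a [3,3] rearrangement of an O-allylic thiono compound to the S-allylic thiolo compound, drawn as one step. The reactant `[CH2:9]=[CH:3][CH2:7][O:2][CH:5]=[S:1]` has C5 as a carbon bearing one hydrogen, double-bonded to S1 and single-bonded to O2. O2 carries a three-carbon allyl chain through C7, a methylene carbon; C7 is joined to C3, which bears one hydrogen, and C3 is double-bonded to the methylene end C9. In the product `[CH2:7]=[CH:3][CH2:9][S:1][CH:5]=[O:2]` the chain is bound to S1 through C9, and C5 is a formyl carbon. S1-C5 drops to a single bond. C5-O2 rises to a double bond. C3-C9 drops to a single bond, and C7-C3 rises to a double bond. At the saddle point the reacting atoms form a ring of six atoms, a chair. The barriers told here are electronic energies, all at B3LYP-D3(BJ)/def2-SVP; the geometries are those optimised in the gas phase, and a solvent model enters by single-point energies on them; the zero of every barrier is the reactant at its lowest located minimum. This step's barrier stands at 31.3 kcal/mol in the gas phase and at 29.9 kcal/mol in a conductor-like polarizable continuum model of toluene; the shift with the change of medium is -1.4 kcal/mol. With 367 steps of this class counted, the barrier shifts by a median of -0.9 kcal/mol, in eight of ten steps by -1.3 kcal/mol to -0.3 kcal/mol; this step, itself counted, lies below that span. Should a further step of the class come up, the barrier in the gas phase less 0.9 kcal/mol serves as the estimate of the one in the conductor-like model of toluene, the margin being 0.6 kcal/mol, the span's greatest distance from the median; the margin tells how well the one medium's barrier can stand in for the other's, nothing on the continuum model's accuracy; the margin of this class is larger than half of its median shift (0.6 kcal/mol against 0.9 kcal/mol): in eight of ten counted steps the barrier shifts the same way, by -1.3 kcal/mol at one end and -0.3 kcal/mol at the other. Taking this step as the case, 31.3 kcal/mol less 0.9 kcal/mol is 30.4 kcal/mol; computed in the conductor-like model of toluene, the barrier is 29.9 kcal/mol, a distance of 0.5 kcal/mol, inside the margin; with nothing taken off the gap would be 1.4 kcal/mol; the margin goes by the span's longer side, so a step past the end that lies nearer the median may still be inside it.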